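`CC/[N:3]=[C:2](\C)[O:6][C:4](=O)c1ccncc1`

The two bonds on our board are N3-C4 and O6-C4, and the whole problem stands in `CC/[N:3]=[C:2](\C)[O:6][C:4](=O)c1ccncc1>>CC[N:3]([C:2](C)=[O:6])[C:4](=O)c1ccncc1`. N3-C4 forms and O6-C4 breaks. The step drawn here, read from left to right, is a Mumm rearrangement.

Let us read the left side slowly. C2 carries a methyl group, is double-bonded to N3 and singly bonded to O6. N3 carries an ethyl group. O6 links C2 to C4, and C4 is a carbonyl carbon that bears the pyridine ring. On the right side C4 stands on N3, so N3 now holds three carbons: the ethyl carbon, C2 and C4. C2-O6 rises to a double bond and C2-N3 drops to a single bond.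

We locate the saddle point and the minima on both sides at B3LYP-D3(BJ)/def2-SVP. Every other level on our board is a single point on those same structures. How high is the saddle point at the geometry's own level? What does each other level do to that height? And what is the energy between the two ends of the path? What follows is electronic energy at B3LYP-D3(BJ)/def2-SVP in the gas phase, with each barrier counted from the reactant at its lowest located minimum, wherever nothing else is named.

We take the levels one functional after another, and within a functional one basis set after the other. In the calculation, going from B3LYP-D3(BJ)/def2-SVP to M06-2X/6-31G(d)//B3LYP-D3(BJ)/def2-SVP, in electronic energy in the gas phase, raises the barrier, counted from the reactant at its lowest located minimum, by 4.0 kcal/mol. On the same structures, going from B3LYP-D3(BJ)/def2-SVP to M06-2X/def2-TZVP//B3LYP-D3(BJ)/def2-SVP, in electronic energy in the gas phase, raises the barrier, counted from the reactant at its lowest located minimum, by 3.6 kcal/mol. Turning to the next functional, going from B3LYP-D3(BJ)/def2-SVP to PBE0-D3(BJ)/def2-SVP//B3LYP-D3(BJ)/def2-SVP, in electronic energy in the gas phase, lowers the barrier, counted from the reactant at its lowest located minimum, by 1.5 kcal/mol. With its second basis set, going from B3LYP-D3(BJ)/def2-SVP to PBE0-D3(BJ)/def2-TZVP//B3LYP-D3(BJ)/def2-SVP, in electronic energy in the gas phase, lowers the barrier, counted from the reactant at its lowest located minimum, by 1.5 kcal/mol. Closing the row, going from B3LYP-D3(BJ)/def2-SVP to ωB97X-D/def2-TZVP//B3LYP-D3(BJ)/def2-SVP, in electronic energy in the gas phase, moves the barrier, counted from the reactant at its lowest located minimum, by 0.3 kcal/mol: the two values count as about the same.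

Now the heights themselves, the geometry's own level at the head of the row and the others in the same order. One set of structures, the saddle point and the minima on both sides as optimised at B3LYP-D3(BJ)/def2-SVP, gives a barrier in electronic energy above the reactant at its lowest located minimum in the gas phase of 19.6 kcal/mol at B3LYP-D3(BJ)/def2-SVP, 23.6 kcal/mol at M06-2X/6-31G(d), 23.2 kcal/mol at M06-2X/def2-TZVP, 18.1 kcal/mol at PBE0-D3(BJ)/def2-SVP, 18.1 kcal/mol at PBE0-D3(BJ)/def2-TZVP and 19.9 kcal/mol at ωB97X-D/def2-TZVP.

What about the two ends of the path? Read from left to right, the step comes with a reaction energy of -16.0 kcal/mol between the reactant and the product, each at its lowest located minimum, in electronic energy at B3LYP-D3(BJ)/def2-SVP in the gas phase. On the same structures we then have a reaction energy of -13.8 kcal/mol between the reactant and the product, each at its lowest located minimum, in electronic energy at M06-2X/6-31G(d)//B3LYP-D3(BJ)/def2-SVP in the gas phase, and beside it a reaction energy of -13.6 kcal/mol between the reactant and the product, each at its lowest located minimum, in electronic energy at M06-2X/def2-TZVP//B3LYP-D3(BJ)/def2-SVP in the gas phase. The next functional brings a reaction energy of -16.9 kcal/mol between the reactant and the product, each at its lowest located minimum, in electronic energy at PBE0-D3(BJ)/def2-SVP//B3LYP-D3(BJ)/def2-SVP in the gas phase, and then a reaction energy of -15.0 kcal/mol between the reactant and the product, each at its lowest located minimum, in electronic energy at PBE0-D3(BJ)/def2-TZVP//B3LYP-D3(BJ)/def2-SVP in the gas phase. The row closes with a reaction energy of -15.2 kcal/mol between the reactant and the product, each at its lowest located minimum, in electronic energy at ωB97X-D/def2-TZVP//B3LYP-D3(BJ)/def2-SVP in the gas phase.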